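Question: how far along its path does the saddle point of this step lie, and where does that place it among the steps of its class?

At the reactant end of the path, before any bond has started to change, there is a single molecule, `C=[C:2]1[O:3][C:8](=O)[C@:9]1(C)C(=O)OCC`. It holds a four-membered ring of C2, O3, C8 and C9. Its four ring bonds are C9-C2, O3-C2, C8-O3 and C9-C8, all drawn single. C8 is the carbonyl carbon of the lactone: it carries a doubly bonded oxygen outside the ring and is tied to the ring oxygen O3. C2, on the other side of O3, carries a methylene group through an exocyclic double bond and has no hydrogen of its own. C9 is the quaternary ring carbon between C2 and C8. It bears a methyl group and an ethyl ester group, whose carbonyl carbon is attached directly to C9, and it is the one stereocentre of the molecule. O3 bears nothing beyond its two ring neighbours.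

The step as drawn is `C=[C:2]1[O:3][C:8](=O)[C@:9]1(C)C(=O)OCC>>C=[C:2]=[O:3].CCOC(=O)[C:9](C)=[C:8]=O`. The step drawn here, read from left to right, is a [2+2] cycloreversion of a 4-alkylidene beta-lactone to two ketenes.

Read from the structures, two bonds of the ring break, C9-C2 and C8-O3, and these two stand opposite each other in the ring. No bond forms between atoms that were unbonded. The remaining two ring bonds stay in place and change in order: O3-C2 rises to a double bond, and C9-C8 rises to a double bond. The ring thereby comes apart into two fragments. One holds C2 and O3 with the methylene group: this is the ketene `C=[C:2]=[O:3]`, in which C2 is the central carbon, doubly bonded to the methylene carbon and to O3. The other holds C9 and C8: this is the ketene `CCOC(=O)[C:9](C)=[C:8]=O`, in which C8 is the central carbon, doubly bonded to C9 and to the oxygen that was the lactone carbonyl oxygen. C9 now has three neighbours and is a stereocentre no longer. The exocyclic double bond at C2 and the ester group at C9 are carried through the step unchanged in the drawn structures.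

Counted from the minimum at the reactant end of the path, the energies are electronic, at B3LYP-D3(BJ)/def2-SVP in the gas phase; how far a bond has come is measured by the share made of its change in Wiberg bond order from end to end of the path. This step's barrier is 47.2 kcal/mol and its reaction energy +14.9 kcal/mol. The saddle point has C9-C2 at 1.78 Å (bond order 0.57) and C8-O3 at 2.28 Å (bond order 0.15). There the two breaking bonds have come 62% of their way on the mean; in its class, 53 steps computed alike, the median is 57% and eight of ten lie between 54% and 62%: this step lies at the upper edge of that span, within a point of its end. Up to a reaction energy of +24.5 kcal/mol, their median, these steps make up the less uphill half, with saddle points at a median of 60%; the other half at 56%: in this class the bonds have come further at the saddle points of the less uphill steps; this step is of the less uphill half. Three classes computed alike, in the order of their median reaction energies, each with that median and with the median of how far the bonds have come at its saddle points: 3,898 steps of the kind a Diels-Alder reaction: -35.0 kcal/mol, 35%; 136 steps of the kind a [4+2] cycloaddition of an alpha-oxoketene with a carbonyl compound to a 1,3-dioxin-4-one: -22.6 kcal/mol, 24%; this step's own class, 53 steps: +24.5 kcal/mol, 57%. Of every 100 steps of this step's class 0 have the bond in C9-C2's place further along at the saddle point, 98 the one in C8-O3's place, and in 2 the two are level or no call can be made; in this step C8-O3 is the further along. Within 5 points of the median of this step's class: there lie eight of ten or more of its steps, and so much a next step of the class has to allow for.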